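Which bonds change in `O=[S:3]1(=O)[CH2:2][CH:4]=[CH:9][CH:1]=[C:5](C(F)(F)F)[CH2:10]1>>O=[S:3]=O.FC(F)(F)[C:5](/[CH:1]=[CH:9]\[CH:4]=[CH2:2])=[CH2:10]`, and how far is the barrier of this step corrected?

Two bonds have to be broken, C2-S3 and C10-S3, and the new double bonds have to be made along the carbon chain. As drawn, from left to right, this step is a cheletropic loss of sulfur dioxide from a 2,7-dihydrothiepine 1,1-dioxide to a hexa-1,3,5-triene whose middle double bond is cis along the chain.

The reactant `O=[S:3]1(=O)[CH2:2][CH:4]=[CH:9][CH:1]=[C:5](C(F)(F)F)[CH2:10]1` is a seven-membered ring in which S3 carries two oxo oxygens and is bonded to the methylene carbons C2 and C10. From C2 the ring runs over C4, C9, C1 and C5 to C10, with double bonds drawn at C4-C9 and C1-C5 and a single bond drawn at C9-C1. C5 bears the trifluoromethyl group and is bonded to C10, while C4, C9 and C1 each bear one hydrogen. In the products, S3 bears its two oxygens alone, as `O=S=O`. C2-C4, C9-C1 and C5-C10 each rise to a double bond, and C4-C9 and C1-C5 each drop to a single bond. The new open chain `[CH2:2]=[CH:4]/[CH:9]=[CH:1]\[C:5](=[CH2:10])C(F)(F)F` has C2 and C10 as its two methylene ends.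

In this class one molecule passes through the saddle point; level, geometries and harmonic frequencies: B3LYP-D3(BJ)/def2-SVP, gas phase; both barriers count from the reactant at its lowest located minimum. At absolute zero the vibrations still hold energy, the zero-point energy; its change up to the saddle point corrects the electronic barrier. The electronic barrier of this step, 20.7 kcal/mol, becomes 18.0 kcal/mol with zero-point energy: the correction amounts to -2.7 kcal/mol. 109 steps counted for the class: a median correction of -2.7 kcal/mol, four in five between -3.0 kcal/mol and -2.5 kcal/mol; this step's correction lies inside that range. With 2.7 kcal/mol taken off, the electronic barrier met the barrier with zero-point energy within 0.3 kcal/mol in at least four of five counted steps; the same serves for a further step of the class. 20.7 kcal/mol less 2.7 kcal/mol leaves 18.0 kcal/mol; computed: 18.0 kcal/mol; the gap, 0.0 kcal/mol, lies inside the margin.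

How often such an estimate holds was counted on some computed cases of the class; for further cases it may hold less often.

With the geometries unchanged, a better level, ωB97M-V/def2-TZVP, gives this step an electronic barrier of 37.5 kcal/mol.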